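I start with the bonds, and to name them I need the structures in front of me: `Br[C:2]#[N+:9][O-:8].C/[CH:1]=[N:7]/c1ccc([N+](=O)[O-])cc1>>C[C@@H:1]1[O:8][N:9]=[C:2](Br)[N:7]1c1ccc([N+](=O)[O-])cc1`. C2-N7 forms. O8-C1 forms. These are the two new bonds, and as drawn none breaks. The N7-C1 double bond drops to a single bond. C2-N9 is drawn triple on the left and double on the right. Now the product. C1, O8, N9, C2 and N7 close a ring of five atoms, with the methyl group on C1, the bromine on C2 and the nitrophenyl group on N7.

As drawn, from left to right, this step is a 1,3-dipolar cycloaddition of a nitrile oxide to an imine.

At the saddle point the reacting atoms form a ring of five atoms. I pin down the structures next. The saddle point and the minima on both sides were optimised at B3LYP-D3(BJ)/def2-SVP in gas phase. Every other level I use is a single point on those structures. So I have questions to settle. How high is the barrier at each level? What reaction energy does each level give? By how much does each barrier differ from the one at the geometry's own level?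

I fix the terms now. The setting, unless another is named: electronic energy, B3LYP-D3(BJ)/def2-SVP, the gas phase, with a barrier measured from the separated molecules.

I begin at home, where the calculation finds a barrier that comes to 3.9 kcal/mol above the separated molecules, in electronic energy at B3LYP-D3(BJ)/def2-SVP in the gas phase. Two other levels share their opening name with that one, so I take those next. The first of them gives a barrier that comes to 10.3 kcal/mol above the separated molecules, in electronic energy at B3LYP/6-31G(d)//B3LYP-D3(BJ)/def2-SVP in the gas phase. The second comes out with a barrier that comes to 6.5 kcal/mol above the separated molecules, in electronic energy at B3LYP-D3(BJ)/def2-TZVP//B3LYP-D3(BJ)/def2-SVP in the gas phase. Now I change the name in front. Here I write down a barrier that comes to 7.1 kcal/mol above the separated molecules, in electronic energy at PBE0-D3(BJ)/def2-TZVP//B3LYP-D3(BJ)/def2-SVP in the gas phase. Two levels remain. One of them yields a barrier that comes to 7.9 kcal/mol above the separated molecules, in electronic energy at ωB97M-V/def2-TZVP//B3LYP-D3(BJ)/def2-SVP in the gas phase. The other ends the list with a barrier that comes to 11.0 kcal/mol above the separated molecules, in electronic energy at ωB97X-D/def2-TZVP//B3LYP-D3(BJ)/def2-SVP in the gas phase.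

Now the product side, in the same order of levels. At home I have a reaction energy of -43.4 kcal/mol between the separate, relaxed molecules of the two sides, in electronic energy at B3LYP-D3(BJ)/def2-SVP in the gas phase. The next entry is a reaction energy of -37.9 kcal/mol between the separate, relaxed molecules of the two sides, in electronic energy at B3LYP/6-31G(d)//B3LYP-D3(BJ)/def2-SVP in the gas phase. Then comes a reaction energy of -38.9 kcal/mol between the separate, relaxed molecules of the two sides, in electronic energy at B3LYP-D3(BJ)/def2-TZVP//B3LYP-D3(BJ)/def2-SVP in the gas phase. With the name in front changed, I find a reaction energy of -46.3 kcal/mol between the separate, relaxed molecules of the two sides, in electronic energy at PBE0-D3(BJ)/def2-TZVP//B3LYP-D3(BJ)/def2-SVP in the gas phase. The next of the remaining two brings a reaction energy of -48.2 kcal/mol between the separate, relaxed molecules of the two sides, in electronic energy at ωB97M-V/def2-TZVP//B3LYP-D3(BJ)/def2-SVP in the gas phase. I close this list with a reaction energy of -43.6 kcal/mol between the separate, relaxed molecules of the two sides, in electronic energy at ωB97X-D/def2-TZVP//B3LYP-D3(BJ)/def2-SVP in the gas phase.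

Back to the barrier, and to the last question. I hold each level against the geometry's own, one at a time.

Set against B3LYP-D3(BJ)/def2-SVP, B3LYP/6-31G(d)//B3LYP-D3(BJ)/def2-SVP raises the barrier, counted from the separated molecules, by 6.4 kcal/mol; both barriers are in electronic energy in the gas phase.

I stay with the shared name for the next one: set against B3LYP-D3(BJ)/def2-SVP, B3LYP-D3(BJ)/def2-TZVP//B3LYP-D3(BJ)/def2-SVP raises the barrier, counted from the separated molecules, by 2.6 kcal/mol; both barriers are in electronic energy in the gas phase.

Then I change the name in front: set against B3LYP-D3(BJ)/def2-SVP, PBE0-D3(BJ)/def2-TZVP//B3LYP-D3(BJ)/def2-SVP raises the barrier, counted from the separated molecules, by 3.2 kcal/mol; both barriers are in electronic energy in the gas phase.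

Two shifts are left to write down. The first: set against B3LYP-D3(BJ)/def2-SVP, ωB97M-V/def2-TZVP//B3LYP-D3(BJ)/def2-SVP raises the barrier, counted from the separated molecules, by 4.0 kcal/mol; both barriers are in electronic energy in the gas phase.

And the second: set against B3LYP-D3(BJ)/def2-SVP, ωB97X-D/def2-TZVP//B3LYP-D3(BJ)/def2-SVP raises the barrier, counted from the separated molecules, by 7.1 kcal/mol; both barriers are in electronic energy in the gas phase.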